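Bonds to make and break in `O=C(C(F)(F)F)[c:2]1nc[cH:6][n:4][n:8]1.c1ccc(C[C:1]#[CH:3])nc1>>O=C(C(F)(F)F)[c:2]1nc[cH:6][c:1](Cc2ccccn2)[cH:3]1.[N:4]#[N:8]`: C2-C3 and C6-C1 form, C2-N8 and N4-C6 break. Reading the drawing, N8 and N4 are neighbours in the ring of the left partner, bonded to C2 and C6 respectively. C2 carries the carbonyl with the trifluoromethyl group. In the other partner, C3 is the terminal alkyne carbon and C1 carries the methylene link to the pyridine ring. The product ring holds C2, C3, C1 and C6, and N4 and N8 leave as dinitrogen.

As drawn, from left to right, this step is a Diels-Alder reaction of a triazine or pyridazine with an alkyne in which dinitrogen leaves in the same kinetic step. From the saddle point the path followed at this level leads down to the aromatic ring and dinitrogen and passes the bicyclic adduct's geometry without stopping at a minimum.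

Open points for these notes: how high is the saddle point of this step, from which starting point is that height counted, and does the number stay put when the level or the medium changes?

Height, then. Here the level is ωB97M-V/def2-TZVP//B3LYP-D3(BJ)/def2-SVP in the gas phase, energies are told in electronic energy and a barrier is measured from the separated molecules, save where something else is named. The calculation finds a 19.2 kcal/mol barrier in electronic energy above the separated molecules at ωB97M-V/def2-TZVP//B3LYP-D3(BJ)/def2-SVP in the gas phase.

That count starts from two molecules with nothing between them. The path itself begins at a complex of the two partners, a minimum and a starting point of its own. Counted from there, the same saddle point carries a 28.8 kcal/mol barrier in electronic energy above the complex of the two partners at ωB97M-V/def2-TZVP//B3LYP-D3(BJ)/def2-SVP in the gas phase. How far apart do the two zeros lie? Counted from the complex of the two partners the barrier in electronic energy at B3LYP-D3(BJ)/def2-SVP in the gas phase is 12.7 kcal/mol higher than counted from the separated molecules. The depth of the complex is no sharp number here: in a double-zeta basis close partners borrow each other's basis functions, and that lowers both the complex and the transition state by a few kcal/mol against the separated molecules.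

Now the structures stay fixed and only the level changes. Level after level on the same structures (the saddle point and the minima on both sides, from B3LYP-D3(BJ)/def2-SVP), the barrier in electronic energy above the separated molecules in the gas phase reads 14.7 kcal/mol at B3LYP-D3(BJ)/def2-SVP, 13.5 kcal/mol at B3LYP-D3(BJ)/6-31G(d), 20.0 kcal/mol at ωB97X-D/6-311+G(d,p), 18.6 kcal/mol at ωB97X-D/def2-SVP and 19.2 kcal/mol at ωB97M-V/def2-TZVP.

Each of these can also be set against the level of the geometry itself. For the first comparison, in electronic energy in the gas phase, the change from B3LYP-D3(BJ)/def2-SVP to B3LYP-D3(BJ)/6-31G(d)//B3LYP-D3(BJ)/def2-SVP lowers the barrier, counted from the separated molecules, by 1.2 kcal/mol. Next, in electronic energy in the gas phase, the change from B3LYP-D3(BJ)/def2-SVP to ωB97X-D/def2-SVP//B3LYP-D3(BJ)/def2-SVP raises the barrier, counted from the separated molecules, by 3.9 kcal/mol. The third comparison is this one: in electronic energy in the gas phase, the change from B3LYP-D3(BJ)/def2-SVP to ωB97X-D/6-311+G(d,p)//B3LYP-D3(BJ)/def2-SVP raises the barrier, counted from the separated molecules, by 5.3 kcal/mol.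

One open point remains. First, at B3LYP-D3(BJ)/def2-SVP, in electronic energy, a conductor-like polarizable continuum model of acetonitrile in place of the gas phase raises the barrier, counted from the separated molecules, by 2.5 kcal/mol, and at B3LYP-D3(BJ)/def2-SVP, in electronic energy, the SMD (solvation model based on density) continuum model of acetonitrile in place of the gas phase raises the barrier, counted from the separated molecules, by 4.0 kcal/mol. Then the second solvent: at B3LYP-D3(BJ)/def2-SVP, in electronic energy, a conductor-like polarizable continuum model of toluene in place of the gas phase raises the barrier, counted from the separated molecules, by 1.4 kcal/mol, and at B3LYP-D3(BJ)/def2-SVP, in electronic energy, the SMD (solvation model based on density) continuum model of toluene in place of the gas phase raises the barrier, counted from the separated molecules, by 3.2 kcal/mol.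

Where does the step lead? The path has a reaction energy of -99.7 kcal/mol in electronic energy between the minima at the two ends of the path at B3LYP-D3(BJ)/def2-SVP in the gas phase. The step shows a reaction energy of -102.5 kcal/mol in electronic energy between the minima at the two ends of the path at ωB97M-V/def2-TZVP//B3LYP-D3(BJ)/def2-SVP in the gas phase.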